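The case discussed here is built on one drawn molecule, `C=C=C(C)C(C)(N)N`, written with labels as `C=[C:6]=[C:1](C)[C:8](N)([NH2:7])[CH3:5]`. As drawn it is an allene. A terminal methylene carbon is double-bonded to C6, and C6 is double-bonded to C1. C1 carries a methyl group and the saturated carbon C8. C8 has four neighbours: C1, the methyl carbon C5, the amino nitrogen N7 and the nitrogen of a second amino group that bears no label. The drawing has no ring and no formal charge.

An atom keeps its label through the whole chain. Among like atoms of a molecule, which one carries a label on is our convention, no finding. From the first structure to the last, by the labels: C5-C6 and C6-N7 are there at the end and were not at the start; C5-C8, C1-C6 and C8-N7 were there at the start and are not at the end. In which step does each of these changes fall? What molecule stands between the two steps, and how high does each saddle point lie?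

In step 1 C5-C6 forms and C5-C8 breaks. The methyl carbon C5 is bonded to C8 in the reactant and to C6 in the product. Both of these carbons are neighbours of C1, and what the drawings show is a methyl group that changes its place within one molecule. The product is `C=C(C)C(C)=C(N)N`, with labels `C=[C:6]([C:1](C)=[C:8](N)[NH2:7])[CH3:5]`. In it C6 carries the methyl carbon C5 and keeps its double bond to the terminal methylene carbon. C1-C6 drops to a single bond, and C8-C1 rises to a double bond. The cumulated double bonds of the reactant are gone. The product has two double bonds joined by a single bond, and both amino groups sit on C8 at one end of that unit. At the saddle point the reacting atoms C5, C6, C1 and C8 form a ring of four atoms.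

A barrier counts from the side before its step, each molecule optimised on its own; all energies are electronic energies, without zero-point or thermal corrections, at B3LYP-D3/TZVP in the gas phase. A trained classifier tied each saddle point to its reaction in the RGD1 data set, which reports no path followed from any of them at a DFT level; the energies, at B3LYP-D3/TZVP, are the set's own; bond orders and charges are ours, at B3LYP-D3(BJ)/def2-SVP on its geometries. The data set lists step 1 in the opposite direction: there the side told here as the reactant is listed as the product, and the barrier told here is counted from the data set's own energies of the saddle point and of that side.

How high is the saddle point of this methyl shift? The calculation finds a barrier of 71.1 kcal/mol for step 1. Beside it stands a reaction energy of -18.3 kcal/mol for step 1. How far has each of the two bonds to C5 come in the one picture at the saddle point? Here the bond orders are of Wiberg's kind, in the IAO basis and the charges are IAO charges, at B3LYP-D3(BJ)/def2-SVP on the data set's geometries. The geometry shows C5-C8 at 2.34 Å and C5-C6 at 2.14 Å at the saddle point of step 1. In bond orders this picture has a bond order of 0.30 for C5-C8 and a bond order of 0.44 for C5-C6. The two other bonds of the four-atom ring show a bond order of 1.67 for C1-C6 and a bond order of 1.06 for C8-C1.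

The second step takes `C=[C:6]([CH3:5])[C:1](C)=[C:8](N)[NH2:7]` as its reactant. In step 2 C6-N7 forms and C1-C6 and C8-N7 break. In the reactant N7 is one of the two amino nitrogens on C8, and C6 is the neighbour of C1 that bears the methyl carbon C5 and the methylene carbon. The amino group of N7 sits on C8 in the reactant and on C6 in the product. With C1 and C6 no longer bonded in the product, one molecule has become two. The products are `CC#CN`, with labels `C[C:1]#[C:8]N`, and `C=C(C)N`, with labels `C=[C:6]([NH2:7])[CH3:5]`. In the fragment with four heavy atoms in a row, C1 and C8 share a triple bond, C1 holds a methyl group, and C8 holds the unlabelled amino group. In the other fragment C6 carries N7, the methyl carbon C5 and the double bond to the methylene carbon. At the saddle point the reacting atoms C6, N7, C8 and C1 form a ring of four atoms.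

What does this exchange cost? The computed value is a barrier of 93.3 kcal/mol for step 2. With it comes a reaction energy of 38.8 kcal/mol for step 2. For the way back the data give a reverse barrier of 54.4 kcal/mol for step 2. Where do the three bonds that form or break stand at the saddle point? The optimised structure has C6-N7 at 1.54 Å and C1-C6 at 2.06 Å and C8-N7 at 1.53 Å at the saddle point of step 2. The two bonds to N7 carry a bond order of 0.84 for C6-N7 and a bond order of 0.81 for C8-N7. The two carbon-carbon bonds of the ring show a bond order of 0.42 for C1-C6 and a bond order of 1.86 for C8-C1.

With both products drawn, what does the energy profile of this chain of steps look like as a whole? The numbers do not say that a molecule would take this road: the data set holds each step as an entry of its own, and the joining is ours: one entry's product is the next entry's reactant, and its energies in the two entries agree within 0.05 kcal/mol. Set on one scale, the chain has the product of step 1 lying 18.3 kcal/mol below the starting molecule. From that side two saddle points can be compared: from the product of step 1 the way back is lower than the way on: 89.4 kcal/mol back over step 1's saddle point, 93.3 kcal/mol on over step 2's. On the two steps set against each other: step 2 has the largest barrier, 93.3 kcal/mol, which is also the largest rise to any later saddle point: judged by electronic energy, it is the slowest step of this chain. For the height of that saddle point: the saddle point of step 2 lies 75.0 kcal/mol above the starting molecule: the product of step 1 lies 18.3 kcal/mol below the starting molecule, and step 2's barrier of 93.3 kcal/mol comes on top of that. Over all points, the highest point of this chain is the saddle point of step 2, 75.0 kcal/mol above the starting molecule. As to the two products, the end of this chain lies 20.5 kcal/mol above the starting molecule.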